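`C[CH:7]=[CH2:5].C[CH2:8][C:3]1(N)C[NH:4]1`

The ring in which the bonds change has six atoms at the saddle point: H8, C5, C7, N4, C3 and C8. Two molecules supply them. The alkene `C[CH:7]=[CH2:5]` brings C5 and C7. The aziridine `C[CH2:8][C:3]1(N)C[NH:4]1` brings the other four: the ring nitrogen N4, the ring carbon C3 that also carries the amino group, the methylene carbon C8 of the ethyl group on C3, and H8 on C8.

Which bonds must change to reach `C[CH:7]([CH3:5])[NH:4]C/[C:3](N)=[CH:8]/C`? Going round the six atoms, C5-H8 forms, C7-C5 drops to a single bond, C7-N4 forms, N4-C3 breaks, C3-C8 rises to a double bond, and C8-H8 breaks. The three-membered ring of the aziridine opens, the alkene becomes an isopropyl group on N4, and C3 ends as one end of a new double bond with the amino group still attached.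

On which structures do the energies rest? The saddle point and the minima on both sides were optimised at B3LYP-D3(BJ)/def2-SVP in the gas phase, and every other level is a single point on those structures. The convention for the energies comes next: barriers are counted from the separated molecules; unless something else is named they are given in electronic energy, in the gas phase, at B3LYP-D3(BJ)/def2-SVP.

How high is the barrier at the geometry's own level? The climb comes out as a barrier in electronic energy above the separated molecules at B3LYP-D3(BJ)/def2-SVP in the gas phase that comes to 46.0 kcal/mol.

What does the dispersion term contribute to that number? According to the calculation, at B3LYP-D3(BJ)/def2-SVP, in electronic energy, the D3(BJ) dispersion term lowers the barrier, counted from the separated molecules, by 8.0 kcal/mol.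

What does a change of level do to the barrier, with the structures kept? For the next level, in electronic energy in the gas phase, the change from B3LYP-D3(BJ)/def2-SVP to M06-2X/def2-TZVP//B3LYP-D3(BJ)/def2-SVP raises the barrier, counted from the separated molecules, by 14.1 kcal/mol.

And for the remaining level? Here, in electronic energy in the gas phase, the change from B3LYP-D3(BJ)/def2-SVP to ωB97M-V/def2-TZVP//B3LYP-D3(BJ)/def2-SVP raises the barrier, counted from the separated molecules, by 12.8 kcal/mol.

Where do the barriers themselves stand, level by level? In the same order, with the saddle point and the minima on both sides kept as optimised at B3LYP-D3(BJ)/def2-SVP, the barrier in electronic energy above the separated molecules in the gas phase comes to 46.0 kcal/mol at B3LYP-D3(BJ)/def2-SVP, 54.1 kcal/mol at B3LYP/def2-SVP, 60.1 kcal/mol at M06-2X/def2-TZVP and 58.8 kcal/mol at ωB97M-V/def2-TZVP.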